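Given `FC(F)(F)[C:7](=[N+:3]=[N-:2])/[CH:4]=[N:1]/c1ccc(Cl)cc1>>FC(F)(F)[c:7]1[n:3][n:2][n:1](-c2ccc(Cl)cc2)[cH:4]1`, the forecaster thought of a chain of five atoms closing onto itself. As drawn, from left to right, this step is a ring closure of an alpha-diazoimine to a 1,2,3-triazole.

What does the drawing itself settle? N1 carries the chlorophenyl group and a double bond to C4. C4 is joined to C7, and C7 carries the trifluoromethyl group and the diazo unit of N3 and N2. The N1-N2 bond forms, and the new ring of five atoms holds N1, N2, N3, C7 and C4. Three things have to be known beyond that: how high the barrier stands, how long N1-N2 is at the saddle point, and what that saddle point looks like.

What can be reasoned from the structures alone? The forecaster reasoned that the lone pair on N1 would attack N2. It argued that the two ends would already stand close in the reactive conformation. It expected the trifluoromethyl group to pull density out of C7 and to make N2 more electrophilic, and that should lower the barrier somewhat. It expected the chlorophenyl group to blunt the attacking nitrogen slightly. The forecaster assumed that the lowest minimum would be the extended conformer, so part of the barrier should be the rotation into the compact form. The forecaster concluded that a strongly stabilized product should give a transition state resembling the reactant. It expected an early transition state, with the new bond still forming and with partial pyramidalization at N1. It guessed one value for the barrier and one for the forming distance.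

Those guesses can now be tested one at a time. How high is the barrier? Unless something else is named, an energy here is an electronic energy at ωB97M-V/def2-TZVP on geometries from B3LYP-D3(BJ)/def2-SVP in the gas phase and a barrier is counted from the reactant at its lowest located minimum. The climb to the saddle point comes out as a barrier of 8.5 kcal/mol at ωB97M-V/def2-TZVP//B3LYP-D3(BJ)/def2-SVP in the gas phase, in electronic energy, above the reactant at its lowest located minimum. The blind forecast of 12.0 kcal/mol for the barrier in electronic energy above the reactant at its lowest located minimum at ωB97M-V/def2-TZVP//B3LYP-D3(BJ)/def2-SVP in the gas phase was 3.5 kcal/mol too high. The path ends in the triazole, with a reaction energy of -23.9 kcal/mol at ωB97M-V/def2-TZVP//B3LYP-D3(BJ)/def2-SVP in the gas phase, in electronic energy, between the reactant and the product, each at its lowest located minimum.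

What distance separates the two reacting nitrogens at the saddle point? The optimised structure has N1-N2 measuring 2.33 Å at the transition state. The forecast of 2.05 Å for N1-N2 was 0.28 Å too short. For comparison, the ring has N1-N2 measuring 1.36 Å at the product end of the path.

A distance alone leaves open what the saddle point looks like, and that question comes next. By bond order is meant the Wiberg bond order in the IAO basis, by charge the IAO charge, at B3LYP-D3(BJ)/def2-SVP. How far have the bonds come there? The saddle point has N1-N2 with a bond order of 0.28 at the transition state. N1-N2 has made 19% of its change in bond order. Around the ring the structure shows C4-C7 with a bond order of 1.18, N1-C4 with a bond order of 1.69 and N3-N2 with a bond order of 2.27.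

What happens to the charges on the two atoms of the new bond? The calculation pairs N1 with a charge of -0.29 e at the reactant end of the path with N1 with a charge of -0.25 e at the transition state. For the other atom it pairs N2 with a charge of -0.03 e at the reactant end of the path with N2 with a charge of 0.00 e at the transition state.

Does the change come in separate parts? Along the path the bonds change in one stage. The blind forecast that the transition state would be early holds: the saddle point is early.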